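Start at the reactant end of the path, with the reaction as drawn: `C[C:6](=[CH2:3])[CH-:9][N+:8](C1OCCO1)=[CH2:7]>>C[C:6]1=[CH:9][N:8](C2OCCO2)[CH2:7][CH2:3]1`. I read the left side the way I read any structure in my notebook. A short chain runs from C3 through C6 and C9 to N8 and on to C7. C3 is a methylene end, double-bonded to C6, and C6 carries a methyl group. C9 is a carbon with one hydrogen and a formal minus charge. N8, next to it, has a formal plus charge and a double bond to C7, the second methylene end. The third substituent on the nitrogen is a five-membered ring with two oxygens, attached through the carbon between them.

Now the right side. It has no formal charges, and it carries a new five-membered ring with one nitrogen and four carbons. To get there, C7-C3 forms, which joins the two methylene ends, so the ring closes. C9-C6 rises to a double bond. N8-C7 drops to a single bond, and C6-C3 drops to a single bond. The methyl group on C6 and the oxygen ring on N8 appear on both sides of the arrow. In the product, C7 and C3 are both ring methylene carbons and N8 is a neutral ring nitrogen.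

As drawn, from left to right, this step is a 1,5-electrocyclisation of a C-vinyl azomethine ylide.

The drawing leaves me with plain questions about the path, and I take each one where it comes up. Now to the calculation. Unless the sentence names something else, read every energy as electronic energy at B3LYP-D3(BJ)/def2-SVP in the gas phase and every barrier as measured from the minimum at the reactant end of the path. Bond orders are Wiberg bond orders in the IAO basis and charges are IAO charges. The path has a single stage.

Take the two atoms that have to join, C7 and C3. Once 2% of the stretch of the path in which the bonds change lies behind, the electronic energy at B3LYP-D3(BJ)/def2-SVP in the gas phase has come to 5.2 kcal/mol above the minimum at the reactant end of the path; C7-C3 measures 2.88 Å (bond order 0.21).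

Where does the transition state lie? The transition state is reached at 36% of the stretch of the path in which the bonds change. How high is the climb to it? The step carries a barrier of 9.5 kcal/mol at B3LYP-D3(BJ)/def2-SVP in the gas phase, in electronic energy, above the minimum at the reactant end of the path. Beside it stands a barrier of 8.4 kcal/mol at ωB97M-V/def2-TZVP//B3LYP-D3(BJ)/def2-SVP in the gas phase, in electronic energy, above the minimum at the reactant end of the path.

How far has the new bond C7-C3 come at that point? At the transition state the forming bond stands at 31% of its change in bond order; under 40% counts as early and over 60% as late, so it is early; the per cent of the stretch measures something else, the place on the way. Where does C7-C3 reach the middle of its change? C7-C3 is half changed at 50% of the stretch of the path in which the bonds change.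

Now look again at C7 and C3. Once 75% of the stretch of the path in which the bonds change lies behind, the electronic energy at B3LYP-D3(BJ)/def2-SVP in the gas phase has come to 7.9 kcal/mol below the minimum at the reactant end of the path; C7-C3 measures 2.02 Å (bond order 0.85). The point at 75% of that stretch is not the path's end: its energy stands 35.2 kcal/mol above the minimum at the product end of the path. The step has a -43.1 kcal/mol reaction energy at B3LYP-D3(BJ)/def2-SVP in the gas phase, in electronic energy, between the minima at the two ends of the path.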